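`C1COC([C:3]([CH2:4][CH2:8][CH:2]=[CH2:7])=[CH2:9])O1`

The bond to make is C7-C9 and the bond to break is C8-C4, in this reaction as drawn: `C1COC([C:3]([CH2:4][CH2:8][CH:2]=[CH2:7])=[CH2:9])O1>>C1COC([C:3](=[CH2:4])[CH2:9][CH2:7][CH:2]=[CH2:8])O1`. The step drawn here, read from left to right, is a Cope rearrangement. The molecules on the two sides of this step are the same, though atoms have changed places: the step is degenerate. The reactant is an open chain with two carbon-carbon double bonds at its ends. One is C2-C7, where C7 is a methylene end and C2 bears one hydrogen. The other is C3-C9, where C9 is a methylene end and C3 bears no hydrogen. The third substituent on C3 is the acetal carbon of a five-membered ring, which holds two oxygen atoms, both bonded to that carbon. Two methylene groups link the double bonds: C4 sits on C3 and C8 sits on C2. At the saddle point the reacting atoms form a ring of six atoms, a chair. C3-C9 drops to a single bond and C7-C2 drops to a single bond, while C4-C3 rises to a double bond and C2-C8 rises to a double bond. In the product, C4 and C8 are the methylene ends, and C9 and C7 are the methylene link, with the acetal ring on C3. The two barriers are taken from the reactant at its lowest located minimum; one level serves throughout, B3LYP-D3(BJ)/def2-SVP in the gas phase, for geometries and harmonic frequencies too; in this class one molecule passes through the saddle point. Vibrations keep half a quantum each even at absolute zero: the zero-point energy; its change on the way to the saddle point goes into the barrier. The electronic barrier of this step, 32.2 kcal/mol, becomes 31.1 kcal/mol with zero-point energy: the correction amounts to -1.1 kcal/mol. The class is counted over 506 steps: their median correction is -1.1 kcal/mol, and four in five of them fall between -1.5 kcal/mol and -0.5 kcal/mol; the step told here lies inside that range. With only the electronic barrier of a further step in hand: take off 1.1 kcal/mol, keep 0.6 kcal/mol as margin; at least four of five counted steps lay inside. Here: 32.2 kcal/mol less 1.1 kcal/mol leaves 31.1 kcal/mol, against 31.1 kcal/mol computed: 0.0 kcal/mol apart, inside the margin.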